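`C/[N+:5]([CH2-:8])=[CH:3]\[C:1](C)=O.COB(OC)[C:4]#[CH:2]`

Both reactions start from the same molecule, `C/[N+:5]([CH2-:8])=[CH:3]\[C:1](C)=O`. Its N5 carries a methyl group and a formal positive charge and is bonded to C3 and to C8, the methylene end, which carries the formal negative charge. C3 bears the acetyl group through C1. Both reactions also use a terminal alkyne, and in both the same two bonds form, C3-C4 and C8-C2. The dimethoxyboryl case, drawn with its labels, is `C/[N+:5]([CH2-:8])=[CH:3]\[C:1](C)=O.COB(OC)[C:4]#[CH:2]>>COB(OC)[C:4]1=[CH:2][CH2:8][N:5](C)[C@@H:3]1[C:1](C)=O`. C4-C2, drawn triple in the alkyne, is drawn double in the product, C3-N5 goes from double to single, and N5 is neutral in the product. The product of either reaction holds a five-membered ring.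

What differs is the group on C4: dimethoxyboryl in `[CH:2]#[C:4]B(OC)OC`, methoxy in `[CH:2]#[C:4]OC`. C4 gains a bond in this step: the change sits on a reacting atom, and C2, its neighbour in the alkyne, keeps its hydrogen in both members. What does the exchange do to the barrier? At the transition state, what happens to the new bond that ends on C4, and what to the one that ends on C2? Where does the step end?

For the energies that come next, energies are given in electronic energy at ωB97M-V/def2-TZVP//B3LYP-D3(BJ)/def2-SVP in the gas phase and a barrier is counted from the separated molecules, unless something else is named. In the calculation, going from the methoxy member to the dimethoxyboryl member lowers the barrier in electronic energy above the separated molecules at ωB97M-V/def2-TZVP//B3LYP-D3(BJ)/def2-SVP in the gas phase by 5.6 kcal/mol, from 3.5 kcal/mol to -2.1 kcal/mol.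

Now the transition states, beginning with the bond to the carbon that carries the varied group. C3-C4 at the transition state of the dimethoxyboryl member, 2.71 Å, is longer than that bond at the transition state of the methoxy member, 2.42 Å. For the bonding in these structures, the bond orders are of Wiberg's kind, in the IAO basis, at B3LYP-D3(BJ)/def2-SVP. On that same bond, the share of its change in bond order that C3-C4 has made at the transition state of the dimethoxyboryl member, 13%, is smaller than that at the transition state of the methoxy member, 21%.

Then comes C8-C2, at the other alkyne carbon. C8-C2 at the transition state of the dimethoxyboryl member, 2.21 Å, is shorter than that bond at the transition state of the methoxy member, 2.44 Å, and the share of its change in bond order that C8-C2 has made at the transition state of the dimethoxyboryl member, 29%, is larger than that at the transition state of the methoxy member, 22%.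

Each member can also be read on its own. C3-C4 at the transition state of the methoxy member, 2.42 Å, and C8-C2, 2.44 Å, are about the same, and C8-C2 and C3-C4 are about equally far along at the transition state of the methoxy member. C8-C2 at the transition state of the dimethoxyboryl member, 2.21 Å, is shorter than C3-C4, 2.71 Å. As for the place of these structures on the path, the transition state is early in both members.

At the end of the step, the two products stand as follows: the reaction energy in electronic energy between the separate, relaxed molecules of the two sides at ωB97M-V/def2-TZVP//B3LYP-D3(BJ)/def2-SVP in the gas phase for the methoxy member, -83.6 kcal/mol, is lower than that for the dimethoxyboryl member, -69.8 kcal/mol. The two barriers have a further counterpart: the barrier in electronic energy above the separated molecules at B3LYP-D3(BJ)/def2-SVP in the gas phase for the methoxy member, 0.8 kcal/mol, is higher than that for the dimethoxyboryl member, -7.4 kcal/mol.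

Does the barrier go along with the C8-C2 distance at the transition state?

In this pair the lower barrier in electronic energy above the separated molecules at ωB97M-V/def2-TZVP//B3LYP-D3(BJ)/def2-SVP in the gas phase goes with the shorter C8-C2 distance at the transition state.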